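`C=C[N:6]=[N+:1]=[N-:8].FC(F)C[C:7]#[CH:4]`

One group separates the two reactions, and it stands on N6 of the azide: a vinyl group in `C=CN=[N+]=[N-]`, a pentafluorophenyl group in `[N-]=[N+]=Nc1c(F)c(F)c(F)c(F)c1F`. The partner, `C#CCC(F)F`, is the same in both cases, and the atoms are joined in the same way. As drawn for the vinyl member, the reaction is `C=C[N:6]=[N+:1]=[N-:8].FC(F)C[C:7]#[CH:4]>>C=C[n:6]1[n:1][n:8][cH:4][c:7]1CC(F)F`, and for the pentafluorophenyl member it is `Fc1c(F)c(F)c([N:6]=[N+:1]=[N-:8])c(F)c1F.FC(F)C[C:7]#[CH:4]>>Fc1c(F)c(F)c(-[n:6]2[n:1][n:8][cH:4][c:7]2CC(F)F)c(F)c1F`. Two bonds form in each case, N6-C7 and N8-C4. The product of the vinyl member, `C=C[n:6]1[n:1][n:8][cH:4][c:7]1CC(F)F`, holds a five-membered ring of three nitrogens and two carbons. The varied group stands on an atom that gains a bond: N6 is one end of the new N6-C7 link. N8, the other nitrogen that gains a bond, is joined to N6 through N1 and carries no substituent.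

Three questions are open. How high is the barrier in each member? Does the bond at the substituted nitrogen answer the change in a different way from the bond at the far nitrogen? And where does the step end?

Begin with the barrier. Here the level is ωB97M-V/def2-TZVP//B3LYP-D3(BJ)/def2-SVP in the gas phase, energies are told in electronic energy and a barrier is measured from the separated molecules, save where something else is named. Between the two structures, from the vinyl member to the pentafluorophenyl member the barrier in electronic energy above the separated molecules at ωB97M-V/def2-TZVP//B3LYP-D3(BJ)/def2-SVP in the gas phase goes down by 3.4 kcal/mol, from 20.3 kcal/mol to 16.9 kcal/mol.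

Now the transition states, taken bond by bond. The substituent stands on N6. The bond to ask about next is N6-C7. How long is it in each member? N6-C7 at the transition state of the vinyl member, 2.22 Å, is shorter than that bond at the transition state of the pentafluorophenyl member, 2.27 Å. Then the far nitrogen: how long is N8-C4? N8-C4 at the transition state of the pentafluorophenyl member, 2.07 Å, is shorter than that bond at the transition state of the vinyl member, 2.12 Å.

Now the two bonds inside each single structure. In one saddle point, N6-C7 at the transition state of the vinyl member, 2.22 Å, is longer than N8-C4, 2.12 Å. In the other, N8-C4 at the transition state of the pentafluorophenyl member, 2.07 Å, is shorter than N6-C7, 2.27 Å.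

For the next question a convention is needed: bond orders are Wiberg bond orders in the IAO basis, at B3LYP-D3(BJ)/def2-SVP. How much of each bond's change has been made at the saddle point? N8-C4 and N6-C7 are about equally far along at the transition state of the vinyl member. Across the pair, the two members are about the same in the share of its change in bond order that N6-C7 has made and the share of its change in bond order that N8-C4 has made, all at the transition state. The transition state is early in both members.

Where does each step end? The reaction energy in electronic energy between the separate, relaxed molecules of the two sides at ωB97M-V/def2-TZVP//B3LYP-D3(BJ)/def2-SVP in the gas phase for the vinyl member, -71.8 kcal/mol, and that for the pentafluorophenyl member, -72.2 kcal/mol, are about the same.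

One further pair of barriers remains to set beside the first: the barrier in electronic energy above the separated molecules at B3LYP-D3(BJ)/def2-SVP in the gas phase for the pentafluorophenyl member, 10.0 kcal/mol, is lower than that for the vinyl member, 14.0 kcal/mol.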